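Notes to self, one step at three levels. Start with what sits on the reacting atoms. In `CC(C)C[c:6]1[n:7][n:2][cH:8][n:1][n:10]1` the ring carbon C6 carries the isobutyl group and C8, across the six-membered ring, carries a hydrogen. C6 has N7 and N10 as ring neighbours, and C8 has N2 and N1. In `[CH:11]#[C:5]C` the triple bond runs between C5, which carries the methyl group, and C11, which carries a hydrogen.

The whole step as drawn: `CC(C)C[c:6]1[n:7][n:2][cH:8][n:1][n:10]1.C[C:5]#[CH:11]>>CC(C)C[C@@:6]12[N:7]=[N:2][C@@H:8]([N:1]=[N:10]1)[CH:11]=[C:5]2C`.

The step drawn here, read from left to right, is a Diels-Alder reaction of an azine with an alkyne.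

Reading the drawing, two bonds form, C6-C5 and C8-C11, so C6 and C8 end up joined by three two-atom bridges: N7-N2, N10-N1 and C5-C11. In the product the isobutyl group on C6 and the methyl group on C5 sit on neighbouring atoms, while C8 and C11 each keep their hydrogen. C6-N7, C6-N10, N2-C8 and N1-C8 drop to single bonds. N7-N2 and N10-N1 rise to double bonds. C5-C11 is drawn as a double bond in the product.

The saddle point and the minima on both sides were optimised at B3LYP-D3(BJ)/def2-SVP, and the other two levels are single points on those structures. Open questions for later me: how high is the barrier at the geometry's own level, what is the reaction energy there, and how far do both numbers differ at each of the other levels?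

The level is B3LYP-D3(BJ)/def2-SVP in the gas phase, the energies are given in electronic energy and a barrier is counted from the separated molecules, unless something else is named.

For the climb to the saddle point, the calculation has a 15.0 kcal/mol barrier above the separated molecules, in electronic energy at B3LYP-D3(BJ)/def2-SVP in the gas phase. The step as a whole comes with a -37.9 kcal/mol reaction energy between the separate, relaxed molecules of the two sides, in electronic energy at B3LYP-D3(BJ)/def2-SVP in the gas phase.

Now the first single-point level, M06-2X/6-311+G(d,p). Its climb comes out as a 17.9 kcal/mol barrier above the separated molecules, in electronic energy at M06-2X/6-311+G(d,p)//B3LYP-D3(BJ)/def2-SVP in the gas phase. For the two ends of the step it gives a -36.6 kcal/mol reaction energy between the separate, relaxed molecules of the two sides, in electronic energy at M06-2X/6-311+G(d,p)//B3LYP-D3(BJ)/def2-SVP in the gas phase. Setting this level beside the geometry's own, from B3LYP-D3(BJ)/def2-SVP to M06-2X/6-311+G(d,p)//B3LYP-D3(BJ)/def2-SVP the barrier, counted from the separated molecules, rises by 2.9 kcal/mol; both barriers are in electronic energy in the gas phase.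

Then the second single-point level, ωB97X-D/def2-TZVP. Here the saddle point stands at a 21.5 kcal/mol barrier above the separated molecules, in electronic energy at ωB97X-D/def2-TZVP//B3LYP-D3(BJ)/def2-SVP in the gas phase. The two ends of the step are separated by a -35.0 kcal/mol reaction energy between the separate, relaxed molecules of the two sides, in electronic energy at ωB97X-D/def2-TZVP//B3LYP-D3(BJ)/def2-SVP in the gas phase. Setting this one beside the geometry's own level as well, from B3LYP-D3(BJ)/def2-SVP to ωB97X-D/def2-TZVP//B3LYP-D3(BJ)/def2-SVP the barrier, counted from the separated molecules, rises by 6.5 kcal/mol; both barriers are in electronic energy in the gas phase.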